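`C/[C:8](C1OCCO1)=[S+:7]\[O-:5].FC(F)(F)[C:3]#[CH:1]>>C[C@@:8]1(C2OCCO2)[S:7][O:5][C:3](C(F)(F)F)=[CH:1]1`

`COC/[C:8](C)=[S+:7]/[O-:5].FC(F)(F)[C:3]#[CH:1]>>COC[C@:8]1(C)[S:7][O:5][C:3](C(F)(F)F)=[CH:1]1`

The two reactions drawn here belong to one class: read from left to right, each is a 1,3-dipolar cycloaddition of a sulfine (a thiocarbonyl oxide) to an alkyne.

The one change between the two structures is the group on C8. The 1,3-dioxolan-2-yl member carries a five-membered ring there, joined through a ring carbon that also holds both ring oxygens. The methoxymethyl member carries a methylene there, and that methylene holds the oxygen of a methoxy group. Everything else is drawn alike.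

C8 also bears a methyl group in both members. In each sulfine, C8 is double-bonded to S7 and S7 is singly bonded to O5, with a formal positive charge on S7 and a formal negative charge on O5. The partner in both reactions is a terminal alkyne: C1 holds the hydrogen, C3 holds a trifluoromethyl group, and a triple bond joins them.

Two bonds form in each reaction, C8-C1 and O5-C3, and no bond is drawn as breaking. C8-S7 drops to a single bond, and C1-C3, triple in the alkyne, is a double bond in the product. Both formal charges are gone from the product as drawn.

So the changed group sits directly on an atom that gains a bond, C8. Each product is a ring of five atoms, C8, S7, O5, C3 and C1, with the trifluoromethyl group on C3. C8 ends up with four different neighbours: the methyl group, the varied group, S7 and C1.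

For either member a barrier is the height above the separated molecules; the geometries come from B3LYP-D3(BJ)/def2-SVP for both levels; gaps of 1.0 kcal/mol or less are left uncalled; every barrier below is an electronic energy in the gas phase.

At B3LYP-D3(BJ)/def2-SVP one finds a barrier of 10.7 kcal/mol for the 1,3-dioxolan-2-yl member and of 12.0 kcal/mol for the methoxymethyl member: the 1,3-dioxolan-2-yl member has the lower one, by 1.3 kcal/mol.

At B3LYP-D3(BJ)/def2-TZVP, the 1,3-dioxolan-2-yl member has a barrier of 19.3 kcal/mol and the methoxymethyl member one of 20.8 kcal/mol; the 1,3-dioxolan-2-yl member's is the lower by 1.5 kcal/mol.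

The barriers move by +8.6 kcal/mol for the 1,3-dioxolan-2-yl member and by +8.8 kcal/mol for the methoxymethyl member between B3LYP-D3(BJ)/def2-SVP and B3LYP-D3(BJ)/def2-TZVP; with its sign, as the methoxymethyl member's barrier less the 1,3-dioxolan-2-yl member's, the gap reads +1.3 kcal/mol and then +1.5 kcal/mol: a move of 0.2 kcal/mol.

With 562 pairs of 457 reactions of this class counted, barriers move by 8.1 kcal/mol in the median, gaps by 0.6 kcal/mol, each taken without its sign; in eight of ten pairs the gap moves by 1.0 kcal/mol at most; 276 of the pairs have a gap that is called at B3LYP-D3(BJ)/def2-SVP: at B3LYP-D3(BJ)/def2-TZVP the order is kept in 217 of these, turned round in none and too close to call in 59; the count holds this pair too.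

With a further pair of the class in view, the gap at B3LYP-D3(BJ)/def2-SVP carries over to B3LYP-D3(BJ)/def2-TZVP as it is, within 1.0 kcal/mol in eight cases of ten; a single barrier is another matter: its median move, 8.1 kcal/mol, is at least twice the gap's, 0.6 kcal/mol; the 1.0 kcal/mol comes from the spread of the gaps' moves and holds nothing of the error of either level.

Worked on this pair: a move of 0.2 kcal/mol, within the 1.0 kcal/mol that eight of ten keep; the pair's order holds: the 1,3-dioxolan-2-yl member has the lower barrier at B3LYP-D3(BJ)/def2-SVP and at B3LYP-D3(BJ)/def2-TZVP.

How often such an estimate holds was counted on some computed cases of the class; for further cases it may hold less often.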